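How high is the barrier of the reaction `c1c2n(c(nc2[c:4](c(c1Cl)Cl)[Cl:8])Cl)[C@@H]1O[C@H](COC(C)=O)[C@@H](OC(=O)C)[C@H]1OC(C)=O.c1cn[n-:2]c1>>[c:4]1(-[n:2]2nccc2)c2c(cc(c1Cl)Cl)n([C@@H]1O[C@H](COC(C)=O)[C@H]([C@H]1OC(=O)C)OC(C)=O)c(n2)Cl.[Cl-:8]`, and how long are C4-N2 and C4-Cl8 at the saddle point?

The forecaster could see the structures and the bonds that change, and it could see no computed number. The step is an attack of an anion on an aromatic carbon that bears a halogen. In the substrate C4 bears Cl8 and stands beside a ring-fusion carbon. In the pyrazolide N2 carries the formal negative charge. C4-N2 forms and C4-Cl8 breaks, so chloride is lost.

The forecaster reasoned that the benzene ring was only moderately activated because it bore no nitro or cyano group. It expected the neighbouring chlorines, the ring-fusion carbons and the chloroimidazole unit to carry the negative charge. It expected any adduct with chloride as leaving group to be very shallow or absent. The forecaster judged the pyrazolide a delocalised anion of moderate basicity, so it expected a moderate nucleophile. It also expected a cost from giving up contacts between the anion and the acidic hydrogens of the sugar and ring. From these costs the forecaster inferred its value for the barrier. The forecaster pictured a transition state with the nitrogen bond largely formed and the carbon-chlorine bond stretched but unbroken. It expected C4-N2 there to be moderately longer than a normal aryl-nitrogen bond, and it expected C4-Cl8 to be stretched well beyond its length in the substrate.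

Both geometries and energies rest on the neural network potential OrbMol v2. The zero is the partners' complex, with gas-phase free energy (low modes after Grimme, 298 K, 1 atm), except where stated.

This step has a barrier that comes to 25.5 kcal/mol. The blind forecast of 18.0 kcal/mol for the barrier turned out 7.5 kcal/mol too low. Between its two sides this step shows a reaction energy of -15.6 kcal/mol from the first minimum to the last, the products lying together as one complex. The path was traced from a single starting conformer.

Now the two bonds. Bond orders (Wiberg) and charges stem from GFN2-xTB. The product has C4-N2 measuring 1.41 Å in the path's last minimum, and the transition state has C4-N2 measuring 1.95 Å at the saddle point. The guess of 1.85 Å for C4-N2 turned out 0.10 Å too short. The same saddle point carries a C4-N2 bond order of 0.43.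

Turning to the bond to chlorine, the saddle point carries a C4-Cl8 bond order of 0.94. The reactant has C4-Cl8 measuring 1.72 Å at the reactant end, and the transition state has C4-Cl8 at 1.77 Å at the transition state. The forecast of 2.12 Å for C4-Cl8 was 0.35 Å too long. The potential imitates ωB97M-V in def2-TZVPD. The energy of the saddle point was lowered by three tenths of a kcal/mol, a correction fitted to DFT on like steps.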